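`Fc1c(F)c(F)c([C:7]2=[C:4](Cl)[C:6](=[O:1])[C:9](=[O:3])[O:5]2)c(F)c1F`

The bonds to settle are O5-C9 and C9-C6, in the reaction `Fc1c(F)c(F)c([C:7]2=[C:4](Cl)[C:6](=[O:1])[C:9](=[O:3])[O:5]2)c(F)c1F>>[O+:3]#[C-:9].Fc1c(F)c(F)c([C:7](=[O:5])[C:4](Cl)=[C:6]=[O:1])c(F)c1F`.

As drawn, from left to right, this step is a loss of carbon monoxide from a furan-2,3-dione to an alpha-oxoketene.

What does the reactant look like? `[O:3]=[C:9]1[O:5][C:7](c2c(F)c(F)c(F)c(F)c2F)=[C:4](Cl)[C:6]1=[O:1]` holds a five-membered ring of O5, C7, C4, C6 and C9. C7 carries the pentafluorophenyl group and is double-bonded to C4, which carries the chlorine. C6 and C9 are neighbouring carbonyl carbons, with O1 on C6 and O3 on C9. O5 links C9 to C7 and closes the ring. The whole molecule has no hydrogen atom: the aryl ring bears five fluorines.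

Which bonds are broken, and which are made? O5-C9 and C9-C6 both break, and no bond forms between atoms that were apart. These are the two ring bonds at C9, a carbon bonded to three atoms in the reactant: O5, C6 and O3.

What becomes of C9? It departs with O3 as `[C-:9]#[O+:3]`. C9-O3, a double bond in the reactant, is the triple bond of that small molecule.

What remains of the ring? The other four ring atoms stand in an open chain, `[O:1]=[C:6]=[C:4](Cl)[C:7](=[O:5])c1c(F)c(F)c(F)c(F)c1F`. O5-C7 rises to a double bond, and C7 is now a ketone carbon between the aryl group and C4. C4-C7 drops to a single bond. C6-C4 rises to a double bond, and C6 now has two double bonds, one to C4 and one to O1.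

Nothing was optimised in a solvent model: the gas-phase geometries are kept, and the energy in such a model is computed on them as they are; every barrier is taken from the reactant at its lowest located minimum; the barriers told here are electronic energies, all at B3LYP-D3(BJ)/def2-SVP. For this step the calculation gives a barrier of 30.1 kcal/mol in the gas phase and of 32.9 kcal/mol in a conductor-like polarizable continuum model of acetonitrile: the change of medium shifts the barrier by +2.8 kcal/mol. With 368 steps of this class counted, the shifts centre on a median of +3.1 kcal/mol, with eight of ten inside +1.8 kcal/mol to +3.7 kcal/mol; this step is one of the counted; it lies within that span. When a further step of the class is taken up, the estimate of the barrier in the conductor-like model of acetonitrile is the value in the gas phase plus 3.1 kcal/mol; that estimate has a margin of 1.3 kcal/mol, the farthest that the span runs from its median; the margin tells how well the one medium's barrier can stand in for the other's, nothing on the continuum model's accuracy. On the present step 30.1 kcal/mol plus 3.1 kcal/mol comes out at 33.2 kcal/mol, and the calculation in the conductor-like model of acetonitrile has 32.9 kcal/mol; the two lie 0.3 kcal/mol apart, inside the margin; the barrier in the gas phase, left as it is, lies 2.8 kcal/mol from the value computed in the conductor-like model of acetonitrile.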